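Notes to self on this fork. Start with what sits where. The dipole is `c1ccc([N+:8](=[CH2:6])[O-:7])cc1`. C6 is a bare methylene end, double-bonded to N8. N8 carries the phenyl ring and the formal plus charge, and O7 hangs on N8 with the formal minus charge. Its partner is `C=CC[CH:4]=[CH2:1]`. C1 is a terminal methylene end, C4 is the other carbon of the same double bond, and C4 carries the allyl group. The second double bond of that partner holds no reacting atom. One end of the alkene is bare and one is substituted, and the dipole offers a carbon end and an oxygen end.

That gives two ways to join. With the substituted carbon at oxygen, C6-C1 forms and O7-C4 forms, as drawn in `c1ccc([N+:8](=[CH2:6])[O-:7])cc1.C=CC[CH:4]=[CH2:1]>>C=CC[C@@H:4]1[O:7][N:8](c2ccccc2)[CH2:6][CH2:1]1`, and the product is `C=CC[C@H:4]1[CH2:1][CH2:6][N:8](c2ccccc2)[O:7]1`. With the substituted carbon at carbon, C6-C4 forms and O7-C1 forms, as drawn in `c1ccc([N+:8](=[CH2:6])[O-:7])cc1.C=CC[CH:4]=[CH2:1]>>C=CC[C@H:4]1[CH2:6][N:8](c2ccccc2)[O:7][CH2:1]1`, and the product is drawn as `C=CC[C@@H:4]1[CH2:1][O:7][N:8](c2ccccc2)[CH2:6]1` on the exo path and `C=CC[C@H:4]1[CH2:1][O:7][N:8](c2ccccc2)[CH2:6]1` on the endo path. These are mirror images, and each of these paths gives both enantiomers. On all four paths C6-N8 drops to a single bond, C1-C4 drops to a single bond, and a five-membered ring closes. Each way of joining comes in an endo and an exo shape, with allyl as the reference group. The endo and exo paths at oxygen lead to the same drawn product. That makes four names to keep apart: endo and exo with the substituted carbon at oxygen, endo and exo with the substituted carbon at carbon.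

From the structures alone, a forecaster made a ranking. The forecaster reasoned that the dominant orbital interaction should pair C6 with the terminal C1 and leave C4 to O7. The forecaster argued that bonding C6 to a secondary carbon would cost in orbital matching and through closeness to the phenyl on nitrogen. The forecaster expected that both paths at oxygen would lie below both paths at carbon. The forecaster reasoned that the allyl group would give the endo arrangement nothing electronically and that exo would lie below endo within each pair. The forecaster expected that the endo penalty would be larger at carbon, with the allyl group closest to the phenyl ring there.

The setting, unless another is named: electronic energy, ωB97M-V/def2-TZVP//B3LYP-D3(BJ)/def2-SVP, the gas phase, with a barrier measured from the separated molecules. On the barriers themselves, the blind forecast that the barriers would rise in the order the exo substituted carbon at oxygen path, the endo substituted carbon at oxygen path, the exo substituted carbon at carbon path and the endo substituted carbon at carbon path does not hold: in rising order of the barrier in electronic energy above the separated molecules at ωB97M-V/def2-TZVP//B3LYP-D3(BJ)/def2-SVP in the gas phase: the exo substituted carbon at oxygen path, 8.0 kcal/mol; the endo substituted carbon at carbon path, 9.1 kcal/mol; the endo substituted carbon at oxygen path, 10.2 kcal/mol, and the exo substituted carbon at carbon path, 10.6 kcal/mol, about the same.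

Now the two paths named in the verdict. In the calculation, the exo substituted carbon at oxygen path is favoured over the endo substituted carbon at carbon path, of the paths computed. Put as a gap, the barrier in electronic energy above the separated molecules at ωB97M-V/def2-TZVP//B3LYP-D3(BJ)/def2-SVP in the gas phase of the exo substituted carbon at oxygen path lies 1.1 kcal/mol below that of the endo substituted carbon at carbon path. For endo at oxygen, the barrier in electronic energy above the separated molecules at ωB97M-V/def2-TZVP//B3LYP-D3(BJ)/def2-SVP in the gas phase of the exo substituted carbon at oxygen path lies 2.2 kcal/mol below that of the endo substituted carbon at oxygen path. For exo at carbon, the barrier in electronic energy above the separated molecules at ωB97M-V/def2-TZVP//B3LYP-D3(BJ)/def2-SVP in the gas phase of the exo substituted carbon at oxygen path lies 2.6 kcal/mol below that of the exo substituted carbon at carbon path.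

Next, the saddle points. By bond order is meant the Wiberg bond order in the IAO basis, by charge the IAO charge, at B3LYP-D3(BJ)/def2-SVP. At each transition state the reacting atoms form a ring of five atoms. As for position along the path, the transition state is early in all four paths. For the bonds in the making at oxygen, the optimised structures show C6-C1 at 2.19 Å and O7-C4 at 2.25 Å at the transition state of the endo substituted carbon at oxygen path, and C6-C1 at 2.21 Å and O7-C4 at 2.23 Å at the transition state of the exo substituted carbon at oxygen path. For the carbon paths, the computed geometries have C6-C4 at 2.20 Å and O7-C1 at 2.19 Å at the transition state of the exo substituted carbon at carbon path, and C6-C4 at 2.18 Å and O7-C1 at 2.19 Å at the transition state of the endo substituted carbon at carbon path.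

Then the alkene carbons, one path at a time. The charges there are a charge of -0.31 e on C1 at the transition state of the endo substituted carbon at oxygen path and a charge of -0.06 e on C4. Next come a charge of -0.31 e on C1 at the transition state of the exo substituted carbon at oxygen path and a charge of -0.06 e on C4. With the labels swapped round the ring, the carbon paths have a charge of -0.16 e on C4 at the transition state of the exo substituted carbon at carbon path and a charge of -0.23 e on C1. The fourth path has a charge of -0.15 e on C4 at the transition state of the endo substituted carbon at carbon path and a charge of -0.23 e on C1.

Now the oxygen atom of the dipole. Across the four paths, in rising order of the charge on O7 at the transition state: the endo substituted carbon at oxygen path, -0.47 e, and the exo substituted carbon at oxygen path, -0.47 e, about the same; the endo substituted carbon at carbon path, -0.44 e, and the exo substituted carbon at carbon path, -0.44 e, about the same. Does the charge on O7 go along with the barrier?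

Among the four paths, in two of the three pairs that differ in both, the lower barrier in electronic energy above the separated molecules at ωB97M-V/def2-TZVP//B3LYP-D3(BJ)/def2-SVP in the gas phase goes with the more negative charge on O7 at the transition state, in the other one with the less negative: the two do not go one way together; in two further pairs the barrier differs though that charge does not.

Now the reaction energies. Side by side, in rising order of the reaction energy in electronic energy between the separate, relaxed molecules of the two sides at ωB97M-V/def2-TZVP//B3LYP-D3(BJ)/def2-SVP in the gas phase: the endo substituted carbon at carbon path, -40.0 kcal/mol, and the endo substituted carbon at oxygen path, -40.0 kcal/mol, and the exo substituted carbon at carbon path, -40.0 kcal/mol, and the exo substituted carbon at oxygen path, -40.0 kcal/mol, about the same.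

One more look, at the level used for the geometries. The calculation has a barrier of 4.0 kcal/mol in electronic energy above the separated molecules at B3LYP-D3(BJ)/def2-SVP in the gas phase on the endo substituted carbon at oxygen path. Beside it stands a barrier of 4.9 kcal/mol in electronic energy above the separated molecules at B3LYP-D3(BJ)/def2-SVP in the gas phase on the exo substituted carbon at carbon path. Then comes a barrier of 2.4 kcal/mol in electronic energy above the separated molecules at B3LYP-D3(BJ)/def2-SVP in the gas phase on the exo substituted carbon at oxygen path. The fourth entry is a barrier of 2.9 kcal/mol in electronic energy above the separated molecules at B3LYP-D3(BJ)/def2-SVP in the gas phase on the endo substituted carbon at carbon path.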